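In `C[N:9]([C:7]#N)[C@H:3](C)[N:5](C)N>>C/[N:9]=[CH:3]/C.C[N:5](N)[C:7]#N` the bond N5-C7 has to be made, and the bonds N9-C7 and C3-N5 have to be broken. The class of this step gathers steps that start from one molecule, drawn from a public data set and recomputed alike, in each of which, as here, a carbon-nitrogen bond forms, two carbon-nitrogen bonds break and a carbon-nitrogen single bond becomes a double bond. In the steps of one class the same bonds change and the same ones share an atom; the members have at most 10 non-hydrogen atoms.

What is the starting molecule? It is one open-chain molecule in which C3 links two nitrogen atoms. C3 is a stereocentre, and it bears a hydrogen and a methyl group beside N5 and N9. N5 carries a methyl group and an amino group. N9 carries a methyl group and the cyano group, which is bound through its carbon, C7.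

Which atoms react? There are four: C3, N5, C7 and N9. As drawn, N5 and N9 are each bound to C3, C7 is bound to N9, and N5 and C7 share no bond. At the saddle point these four atoms form a ring.

What comes out? The step gives two molecules. One is the imine `C/[CH:3]=[N:9]/C`, drawn as the E isomer, in which C3 and N9 share a double bond. C3 now bears a hydrogen and a methyl group and is no longer a stereocentre, and N9 bears a methyl group. The other is `C[N:5](N)[C:7]#N`, in which N5 bears the cyano group beside its methyl and amino groups.

Barriers from the minimum at the reactant end of the path, in electronic energy, in the gas phase, on geometries optimised at B3LYP-D3(BJ)/def2-SVP.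

From B3LYP/def2-SVP to B3LYP-D3(BJ)/def2-SVP this step's barrier goes from 62.5 kcal/mol to 62.1 kcal/mol: by -0.4 kcal/mol. Its class, 162 steps computed alike, has a median of -0.7 kcal/mol for that change, with eight of ten from -1.6 kcal/mol to +0.2 kcal/mol: this step lies inside that span. Here the allowance outweighs the class's median move, -0.7 kcal/mol; the barrier at B3LYP-D3(BJ)/def2-SVP of a next step computed alike is estimated by its barrier at B3LYP/def2-SVP with the class's median added, give or take 0.9 kcal/mol: it held in eight of ten or more of these steps. For this step the sum of 62.5 kcal/mol and the median is 61.8 kcal/mol; the barrier at B3LYP-D3(BJ)/def2-SVP is 62.1 kcal/mol, 0.3 kcal/mol away, within the allowance; without the median the distance is 0.4 kcal/mol. This step is one of the 162 steps counted.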